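`COC(=O)[C@@:9]12[C@@H](OC)C[C@@H:8]([CH:2]=[CH:4]1)[O:6][C:1]2=O`

Which of the bonds among C1, O6, C8, C9, C2 and C4 have to be made and broken in `COC(=O)[C@@:9]12[C@@H](OC)C[C@@H:8]([CH:2]=[CH:4]1)[O:6][C:1]2=O>>COC(=O)[C:9]1=[CH:4][CH:2]=[CH:8]C[C@@H]1OC.O=[C:1]=[O:6]`?

As drawn, from left to right, this step is a retro-Diels-Alder loss of carbon dioxide from the bicyclic adduct of a 2-pyrone and an alkene.

How is the reactant built? It is a bicycle with C9 and C8 as bridgeheads, and three bridges of two atoms each run between them. One bridge is the lactone: C1 bears the carbonyl oxygen and is bonded to C9, and O6 is bonded to C8. The second is the alkene, in which C4 stands on C9 and C2 on C8, each bearing one hydrogen. The third is saturated: a carbon with a methoxy group stands on C9, and a methylene group stands on C8.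

What else sits at the reacting atoms? C9 bears a methyl ester group beside its three ring bonds, and C8 bears one hydrogen.

Which bonds go? Two bonds break, C9-C1 and C8-O6, and these are the two that tie the lactone bridge to the bridgeheads. No bond forms between atoms that were unbonded in the reactant.

What is new in the products? O6-C1 rises to a double bond, and C1 leaves as the carbon of carbon dioxide. The other product is a six-membered carbocycle, a cyclohexadiene. In it, C9-C4 rises to a double bond, C2-C8 rises to a double bond, and C4-C2 drops to a single bond. C9 now bears the ester group as an alkene carbon, and C8 is an alkene carbon with one hydrogen.

The two barriers are taken from the reactant at its lowest located minimum; one level serves throughout, B3LYP-D3(BJ)/def2-SVP, for geometries and harmonic frequencies too; free energies are for an ideal gas at 1 atm, 298.15 K; in this class one molecule passes through the saddle point. To reach a free energy of activation the electronic barrier is corrected for zero-point energy, for thermal enthalpy and, through minus the temperature times its change, for entropy. This step's barrier goes from 27.8 kcal/mol in electronic energy to 24.9 kcal/mol in free energy: by -2.9 kcal/mol. By itself the entropy term is -0.8 kcal/mol: on one molecule's way to the saddle point, translation and nearly all rotation stay as they were. Four in five of 244 counted steps of the class show a correction from -3.5 kcal/mol to -2.6 kcal/mol, median -3.0 kcal/mol; this step's correction lies inside that range. To estimate a further step of this class, take 3.0 kcal/mol off its electronic barrier and expect to be within 0.5 kcal/mol, as for at least four in five counted steps. Tried on this step: 27.8 kcal/mol with 3.0 kcal/mol taken off comes to 24.8 kcal/mol; the calculation gives 24.9 kcal/mol: 0.1 kcal/mol off, inside the margin.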